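Two molecules, two hydrogens to move, and a ring of six reacting atoms to move them through. That was the forecaster's first thought: it pictured both hydrogens crossing inside one cyclic arrangement.

I set down the structures before anything else. The starting pair is `[H]/[N:3]=[CH:8]/C` and `C[C:4](=[O:1])O`. The products are `C[C:8]#[N:3]` and `C[CH:4](O)[OH:1]`. For the names, partner A is `[H]/[N:3]=[CH:8]/C`, which bears C8, N3, H8 and H3, and partner B is `C[C:4](=[O:1])O`, which bears O1 and C4. Now the bonds. C4-H8 forms. O1-H3 forms. H8-C8 breaks. H3-N3 breaks. The drawn double bond C8-N3 becomes the triple bond of the nitrile. C4-O1 drops to a single bond. That is the whole bookkeeping.

Next I follow the forecast. The forecaster reasoned that H8 would travel like a hydride to C4. It reasoned that H3 would travel like a proton to O1. The forecaster thought the acid's carbonyl group was stabilised by delocalisation from its hydroxyl oxygen, so it expected the conversion to a saturated carbon with two hydroxyl groups to cost energy. It also expected that stripping two hydrogens from the imine would be unfavourable. The forecaster concluded that the step should run uphill. From that it inferred that the transition state should be late, with both new bonds close to their final lengths.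

Then the two lengths. The forecaster argued that oxygen should take up H3 readily. It held that C4 would have to pyramidalise and give up its delocalisation before accepting H8. So the forecaster expected the new bond O1-H3 to be near its final value and expected C4-H8 to be still somewhat stretched. On the barrier, the forecaster reasoned that an uphill, partly hydride-like step should need a climb above that of a thermoneutral hydrogen exchange.

Now the calculation. I start with geometry. The saddle point shows lengths of 1.35 Å for C4-H8 and 1.18 Å for O1-H3 and 1.38 Å for H8-C8 and 1.30 Å for H3-N3 at the transition state. For reference, the two breaking bonds start with H8-C8 measuring 1.11 Å at the reactant end of the path and H3-N3 measuring 1.03 Å. The two forming bonds end with C4-H8 measuring 1.11 Å at the product end of the path and O1-H3 measuring 0.97 Å.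

How far has each bond gone? I need a convention here: bond orders are Wiberg bond orders in the IAO basis and charges are IAO charges, at B3LYP-D3(BJ)/def2-SVP. The calculation gives C4-H8 with a bond order of 0.48 at the transition state and O1-H3 with a bond order of 0.46. On the breaking side, the bond order of H8-C8 at the transition state, 0.42, and that of H3-N3, 0.42, are about the same. As an overall figure, the four forming and breaking bonds have made 55% of their change in bond order on average at the transition state. I also note that C4-H8, O1-H3, H8-C8 and H3-N3 are about equally far along at the transition state. The calculation gives a synchronicity of 0.99 at the transition state. As for the course of events, along the path the bonds change in one stage.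

Where does charge go? According to the calculation, partner A has given up 0.23 e of charge at the transition state.

Now energies. The convention comes once: unless something else is named, an energy here is an electronic energy at ωB97M-V/def2-TZVP on geometries from B3LYP-D3(BJ)/def2-SVP in the gas phase, and a barrier is counted from the separated molecules. The calculation gives a 43.9 kcal/mol barrier in electronic energy above the separated molecules at ωB97M-V/def2-TZVP//B3LYP-D3(BJ)/def2-SVP in the gas phase. For the balance of the two sides it gives a reaction energy of 8.6 kcal/mol in electronic energy between the separate, relaxed molecules of the two sides at ωB97M-V/def2-TZVP//B3LYP-D3(BJ)/def2-SVP in the gas phase.

What makes up the climb? The calculation splits it at the geometry's own level: the 53.1 kcal/mol of electronic energy to distort partner A, the 22.4 kcal/mol of electronic energy to distort partner B and the electronic interaction energy of -39.2 kcal/mol between them add up to the barrier of 36.3 kcal/mol in electronic energy above the separated molecules at B3LYP-D3(BJ)/def2-SVP in the gas phase.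

I go through the guesses one at a time. On the carbon-hydrogen distance: the blind forecast of 1.40 Å for C4-H8 at the transition state came out 0.05 Å too long, which counts as a hit. On the oxygen-hydrogen distance: the forecast of 1.15 Å for O1-H3 came out 0.03 Å too short, which counts as a hit. On the place of the saddle point along the path: the blind forecast that the transition state would be late does not hold: this is a central transition state. On the height of the climb: the blind forecast of 48.0 kcal/mol for the barrier in electronic energy above the separated molecules at ωB97M-V/def2-TZVP//B3LYP-D3(BJ)/def2-SVP in the gas phase came out 4.1 kcal/mol too high.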